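How close can a forecast made from the structures alone come to the barrier and to the bond lengths of this step?

Good question, and we can answer it for this one case. The forecaster could see the structures, the bonds that change, the level and the medium; it could see no number of the calculation. Here is the step it had in front of it: `CC(C)=CCC[C@H](C)CCS/[CH:9]=[C:1](\C(F)(F)F)[O:6][CH2:2][CH:5]=[CH2:8]>>CC(C)=CCC[C@H](C)CCS[C@@H:9]([CH2:8][CH:5]=[CH2:2])[C:1](C(F)(F)F)=[O:6]`.

This is a Claisen rearrangement of an allyl enol ether.

Read the drawing with me. In the reactant C1 carries the trifluoromethyl group and C9 carries the sulfur. C8-C9 forms and C2-O6 breaks. C1-C9 drops to a single bond and O6-C1 rises to a double bond; C8-C5 drops to a single bond and C5-C2 rises to a double bond.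

Now follow the forecaster's thinking. The forecaster reasoned that the barrier of the unsubstituted parent should serve as a base for adjusting to the two substituents. The trifluoromethyl group on C1 should polarise and weaken C2-O6. The forecaster argued that this group should also give the departing oxygen fragment enolate-like stabilisation. The forecaster mistakenly held that the sulfur on C9 should make that carbon a better nucleophilic terminus; sulfur's π donation in fact enriches the far alkene carbon, C1. The forecaster concluded that both effects should lower the barrier. It judged that the ketone next to the trifluoromethyl group would gain less from carbonyl formation. The forecaster expected the polarising substituents to stretch C2-O6 by making the transition state slightly more dissociative than in the parent. It reasoned that the size and soft character of sulfur should favour a fairly long contact for C8-C9.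

Now for the calculation: read electronic energy, gas phase, counted from the minimum at the reactant end of the path, unless said otherwise.

Geometries and energies come from OrbMol v2, a neural network potential.

For the step as a whole there is a reaction energy that comes to -16.3 kcal/mol between the minima at the two ends of the path. And how high is the saddle point? The step has a barrier that comes to 26.3 kcal/mol. The blind forecast of 26.0 kcal/mol for the barrier came out 0.3 kcal/mol too low. Only one starting conformer was followed.

Next, how far have the bonds changed? GFN2-xTB supplied the Wiberg bond orders. Around C1 the calculation shows a C1-C9 bond order of 1.38 at the transition state beside an O6-C1 bond order of 1.44. Around C5 the optimised structure has a C8-C5 bond order of 1.53 beside a C5-C2 bond order of 1.41. The two bonds that form and break carry a C8-C9 bond order of 0.29 and a C2-O6 bond order of 0.38.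

Finally, the lengths. For the bond that breaks, the computed geometries have C2-O6 measuring 1.45 Å at the reactant end of the path and C2-O6 measuring 1.96 Å at the transition state. The forecast of 2.02 Å for C2-O6 came out 0.06 Å too long. The bond that forms shows C8-C9 measuring 1.54 Å at the product end of the path and C8-C9 measuring 2.25 Å at the transition state. The forecast of 2.31 Å for C8-C9 came out 0.06 Å too long. The potential was fitted to reproduce ωB97M-V/def2-TZVPD. The energy of the saddle point was lowered by three tenths of a kcal/mol, a correction fitted to DFT on steps of this kind.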